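Look at the drawing with me: `CC[C:3](/[CH:2]=[N:8]/c1ccc([N+](=O)[O-])cc1)=[N+:6]=[N-:5]>>CC[c:3]1[cH:2][n:8](-c2ccc([N+](=O)[O-])cc2)[n:5][n:6]1`. What sits on the reacting atoms? C3 carries an ethyl group and the diazo unit, with N6 bonded to C3 and N5 at the open end; N6 bears the formal plus charge and N5 the formal minus charge. C2 is a plain CH, bonded to C3 on one side and doubly bonded to N8 on the other. And N8? It carries a para-nitrophenyl ring, and that ring stays on N8 on both sides of the arrow. Now look at the two ends of the chain. N5 and N8 are the atoms that meet, and one bond forms in this step: N8-N5. On the right you find a five-membered ring made of C3, C2, N8, N5 and N6, with the ethyl group still on C3 and the hydrogen still on C2. The step drawn here, read from left to right, is a ring closure of an alpha-diazoimine to a 1,2,3-triazole.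

You now have two open questions. How high is the barrier of this step, and how far does that number differ from one level of theory to another? The saddle point and the minima on both sides were optimised at B3LYP-D3(BJ)/def2-SVP, and every other level you meet in this case is a single point on those geometries. The setting, unless another is named: electronic energy, B3LYP-D3(BJ)/def2-SVP, the gas phase, with a barrier measured from the minimum at the reactant end of the path.

Start with the level of the geometry itself. The step has a barrier that comes to 7.2 kcal/mol in electronic energy above the minimum at the reactant end of the path at B3LYP-D3(BJ)/def2-SVP in the gas phase. Between its two ends you get a -18.3 kcal/mol reaction energy in electronic energy between the minima at the two ends of the path at B3LYP-D3(BJ)/def2-SVP in the gas phase.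

What does B3LYP/6-31G(d) make of the same saddle point? This single point gives a barrier that comes to 7.5 kcal/mol in electronic energy above the minimum at the reactant end of the path at B3LYP/6-31G(d)//B3LYP-D3(BJ)/def2-SVP in the gas phase. For the two ends it gives a -17.9 kcal/mol reaction energy in electronic energy between the minima at the two ends of the path at B3LYP/6-31G(d)//B3LYP-D3(BJ)/def2-SVP in the gas phase. With B3LYP-D3(BJ)/def2-SVP as the reference, B3LYP/6-31G(d)//B3LYP-D3(BJ)/def2-SVP moves the barrier, counted from the minimum at the reactant end of the path, by no more than 0.3 kcal/mol, in electronic energy in the gas phase: the two values count as about the same.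

Now another functional: what about M06-2X/6-31G(d)? The calculation gives a barrier that comes to 10.2 kcal/mol in electronic energy above the minimum at the reactant end of the path at M06-2X/6-31G(d)//B3LYP-D3(BJ)/def2-SVP in the gas phase. Beside it stands a -23.4 kcal/mol reaction energy in electronic energy between the minima at the two ends of the path at M06-2X/6-31G(d)//B3LYP-D3(BJ)/def2-SVP in the gas phase. With B3LYP-D3(BJ)/def2-SVP as the reference, M06-2X/6-31G(d)//B3LYP-D3(BJ)/def2-SVP gives a barrier, counted from the minimum at the reactant end of the path, that is 3.0 kcal/mol higher, in electronic energy in the gas phase.

Stay with that functional and change the basis set: what comes out of M06-2X/def2-TZVP? You get a barrier that comes to 11.6 kcal/mol in electronic energy above the minimum at the reactant end of the path at M06-2X/def2-TZVP//B3LYP-D3(BJ)/def2-SVP in the gas phase. The two ends are separated by a -20.9 kcal/mol reaction energy in electronic energy between the minima at the two ends of the path at M06-2X/def2-TZVP//B3LYP-D3(BJ)/def2-SVP in the gas phase. With B3LYP-D3(BJ)/def2-SVP as the reference, M06-2X/def2-TZVP//B3LYP-D3(BJ)/def2-SVP gives a barrier, counted from the minimum at the reactant end of the path, that is 4.4 kcal/mol higher, in electronic energy in the gas phase.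

Two levels remain, and both use that basis set. Take PBE0-D3(BJ)/def2-TZVP next. It has a barrier that comes to 8.4 kcal/mol in electronic energy above the minimum at the reactant end of the path at PBE0-D3(BJ)/def2-TZVP//B3LYP-D3(BJ)/def2-SVP in the gas phase. With that barrier comes a -22.7 kcal/mol reaction energy in electronic energy between the minima at the two ends of the path at PBE0-D3(BJ)/def2-TZVP//B3LYP-D3(BJ)/def2-SVP in the gas phase. With B3LYP-D3(BJ)/def2-SVP as the reference, PBE0-D3(BJ)/def2-TZVP//B3LYP-D3(BJ)/def2-SVP gives a barrier, counted from the minimum at the reactant end of the path, that is 1.2 kcal/mol higher, in electronic energy in the gas phase.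

And the last one, ωB97M-V/def2-TZVP? Its single point has a barrier that comes to 9.4 kcal/mol in electronic energy above the minimum at the reactant end of the path at ωB97M-V/def2-TZVP//B3LYP-D3(BJ)/def2-SVP in the gas phase. For the two ends you find a -23.4 kcal/mol reaction energy in electronic energy between the minima at the two ends of the path at ωB97M-V/def2-TZVP//B3LYP-D3(BJ)/def2-SVP in the gas phase. With B3LYP-D3(BJ)/def2-SVP as the reference, ωB97M-V/def2-TZVP//B3LYP-D3(BJ)/def2-SVP gives a barrier, counted from the minimum at the reactant end of the path, that is 2.2 kcal/mol higher, in electronic energy in the gas phase.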